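On seeing `C[C:1](C)=[C:8]=O.Fc1cc(F)cc([CH:9]=[O:2])c1>>C[C:1]1(C)[C:8](=O)[O:2][C@H:9]1c1cc(F)cc(F)c1`, the forecaster would fix first on C8 and expect a highly electrophilic centre there. What does the drawing itself say? C1 carries two methyl groups and is doubly bonded to C8, which also bears a doubly bonded oxygen. C9 is doubly bonded to O2 and carries a phenyl ring with two fluorines. Two bonds form, C1-C9 and C8-O2, and the drawn product holds a four-membered ring. As drawn, from left to right, this step is a [2+2] cycloaddition of a ketene with a carbonyl compound to a beta-lactone. Partner A is `C[C:1](C)=[C:8]=O`, which bears C1 and C8, and partner B is `[O:2]=[CH:9]c1cc(F)cc(F)c1`, which bears O2 and C9.

What would somebody with only these structures conclude? The forecaster reasoned that the lone pair of O2 would engage C8 readily. It reasoned that C1 would be the nucleophilic end of the ketene and that C9 would be the electrophilic end of the aldehyde. The forecaster expected the methyl groups to make C1 a better nucleophile. It also expected the fluorines to make C9 more electrophilic and O2 a somewhat weaker donor. The forecaster expected C8-O2 to be the more advanced bond at the transition state, while it expected C1-C9 to stay long. The forecaster argued that the ketene would have to bend and lose its cumulene stabilization. It reasoned that no catalyst or polar medium would be present to stabilize a separation of charge. The forecaster concluded that the climb from the weakly bound complex would be far from facile. The forecaster judged that the transition state would be central.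

Each of these claims needs a test. Does anything stand between the two ends of the path? The path has a single stage.

How long is a finished C1-C9 bond? Computed, it comes to a C1-C9 distance of 1.57 Å at the product end of the path. And while that bond is forming? The calculation has a C1-C9 distance of 2.46 Å at the transition state. The forecast of 2.25 Å for C1-C9 is 0.21 Å shorter than the calculated value.

The same two questions go to the other new bond. The finished carbon-oxygen bond shows a C8-O2 distance of 1.37 Å at the product end of the path. The forming one shows a C8-O2 distance of 1.77 Å at the transition state. The forecast of 1.85 Å for C8-O2 is 0.08 Å longer than the calculated value and counts as a hit.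

Distances alone do not measure bonding, so what measure is used here? For this purpose, the bond orders are of Wiberg's kind, in the IAO basis and the charges are IAO charges, at B3LYP-D3(BJ)/def2-SVP. The bond order of C8-O2 at the transition state, 0.43, is larger than that of C1-C9, 0.23. The two bonds already present in the partners stand at a bond order of 1.36 for C1-C8 at the transition state and a bond order of 1.33 for C9-O2. How far have the new bonds come? C1-C9 has made 23% of its change in bond order, and C8-O2 has made 41% of its change in bond order. The two forming bonds have made 32% of their change in bond order on average. On the place of this saddle point along the path, the blind forecast that the transition state would be central does not hold: this is an early transition state.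

Which way do electrons go between the partners? The orbitals come in first: the gap from the HOMO of partner A to the LUMO of partner B at B3LYP-D3(BJ)/def2-SVP, 3.5 eV, is smaller than the gap from the HOMO of partner B to the LUMO of partner A at B3LYP-D3(BJ)/def2-SVP, 6.6 eV. Partner A has given up 0.05 e of charge at the transition state, and partner B has taken up 0.05 e of charge at the transition state.

That leaves the energy, and an energy needs a stated reference. Here barriers are counted from the complex of the two partners; unless something else is named they are given in electronic energy, in the gas phase, at ωB97M-V/def2-TZVP//B3LYP-D3(BJ)/def2-SVP. What does closing the ring give back? The calculation arrives at a reaction energy in electronic energy between the minima at the two ends of the path at ωB97M-V/def2-TZVP//B3LYP-D3(BJ)/def2-SVP in the gas phase that comes to -28.8 kcal/mol. And how high is the climb itself? On the geometries optimised at B3LYP-D3(BJ)/def2-SVP, the saddle point's and those of the minima on both sides, the barrier in electronic energy above the complex of the two partners in the gas phase comes to 28.9 kcal/mol at B3LYP-D3(BJ)/def2-SVP, 27.8 kcal/mol at B3LYP/6-31G(d), 30.8 kcal/mol at M06-2X/6-31G(d), 32.4 kcal/mol at M06-2X/def2-TZVP and 31.9 kcal/mol at ωB97M-V/def2-TZVP. The blind forecast of 28.0 kcal/mol for the barrier in electronic energy above the complex of the two partners at ωB97M-V/def2-TZVP//B3LYP-D3(BJ)/def2-SVP in the gas phase lies 3.9 kcal/mol under the calculated value.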